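In `O=C1CC[N+:4](=[CH2:9])[N-:1]1.COC[CH:3]=[CH2:5]>>COC[C@H:3]1[CH2:9][N:4]2CCC(=O)[N:1]2[CH2:5]1`, C9-C3 and N1-C5 form, while C9-N4 and C3-C5 each drop to a single bond. The step drawn here, read from left to right, is a 1,3-dipolar cycloaddition of an azomethine imine to an alkene. The dipole is `[CH2:9]=[N+:4]1CCC(=O)[N-:1]1`, a five-membered ring of N1, N4, two methylene carbons and a carbonyl carbon. N1 bears the formal negative charge and is bonded to the carbonyl carbon. N4 bears the formal positive charge and carries C9, a methylene end outside the ring, through a double bond. The alkene is `[CH2:5]=[CH:3]COC`. Its C5 is a methylene end, and its C3 carries one hydrogen and the methoxymethyl group, a methylene carbon linked through oxygen to a methyl group. New in `COC[C@H:3]1[CH2:9][N:4]2CCC(=O)[N:1]2[CH2:5]1` is a second five-membered ring, made of C3, C9, N4, N1 and C5, which shares N1 and N4 with the first ring. Both nitrogens are now formally neutral, and C3, drawn with one configuration, bears hydrogen, C9, C5 and the methoxymethyl group. Barriers from the separated molecules, in electronic energy, in the gas phase, on geometries optimised at B3LYP-D3(BJ)/def2-SVP. From M06-2X/def2-TZVP to ωB97M-V/def2-TZVP this step's barrier goes from 9.4 kcal/mol to 8.5 kcal/mol: by -0.9 kcal/mol. The median move among 339 steps of its class computed alike is -0.7 kcal/mol; the middle eight tenths reach from -1.2 kcal/mol to -0.1 kcal/mol: this step lies inside that span. For a next step computed alike expect the barrier at ωB97M-V/def2-TZVP within 0.6 kcal/mol of its barrier at M06-2X/def2-TZVP plus the class's median: of the steps counted, eight of ten or more bear that out. With no median added, this step's two barriers, 9.4 kcal/mol and 8.5 kcal/mol, are 0.9 kcal/mol apart; the median puts the sum at 8.7 kcal/mol, a distance of 0.2 kcal/mol: within the allowance. This step is itself among the 339 steps counted.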